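`c1cc(/[N:1]=[CH:4]\c2c(cccc2)-n2cccc2)ccc1F.C1C[C@@H]([C:7](=O)[OH:3])[N:10](C1)/[CH:11]=[CH:2]/C`

The bonds to make and break here are C4-C2, N1-H3 and H3-O3, and this is the reaction that holds them: `c1cc(/[N:1]=[CH:4]\c2c(cccc2)-n2cccc2)ccc1F.C1C[C@@H]([C:7](=O)[OH:3])[N:10](C1)/[CH:11]=[CH:2]/C>>c1(c(cccc1)-n1cccc1)[C@@H:4]([C@H:2](C)/[CH:11]=[N+:10]1\CCC[C@H]1[C:7](=O)[O-:3])[NH:1]c1ccc(cc1)F`. C4-C2 forms between the two molecules, N1-H3 forms, and H3-O3 breaks. H3 is bonded to O3 in the proline enamine and to N1 in the product. In the same step N1-C4 turns into a single bond, C11-C2 becomes a single bond, and N10-C11 turns into a double bond. The product carries a formal plus charge on N10 and a formal minus charge on O3. In kind, the step is an addition of a proline enamine to an imine.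

How high is the barrier of this step? Does that number shift with the kind of energy? And from where is it counted? Those are the things I want settled before I quote a single figure to a colleague.

Throughout I use the setting: gas-phase electronic energy, with barriers measured from the separate molecules, unless noted. Both geometries and energies are those of the neural network potential OrbMol v2.

The step carries a barrier of 7.6 kcal/mol above the separated molecules, in electronic energy. Free energy is the next kind to look at. The treatment of low modes after Grimme gives each vibration an entropy between that of a harmonic oscillator and that of a free rotor, closer to the rotor the softer the vibration, while zero-point energy and enthalpy stay harmonic. Free energy (Grimme's treatment of low modes, 1 atm and 298 K) instead of electronic energy lifts the barrier from the separated molecules by 18.0 kcal/mol. The step then stands at a barrier of 25.6 kcal/mol above the separated molecules, in free energy. One initial conformer stands behind the barrier.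

Now the other question: where does the count begin? Two molecules can meet and stay together before they react, and that pair offers a zero of its own. The calculation gives a barrier of 20.6 kcal/mol above the complex of the two partners, in electronic energy. Counting from the complex of both partners instead of the isolated molecules puts 13.0 kcal/mol on the electronic barrier. Beside it stands a barrier of 22.9 kcal/mol above the partners' complex, in free energy.

What about the product? The step has a reaction energy that comes to 0.7 kcal/mol between the two end minima (a count that starts at the reactant complex), in electronic energy. The potential was trained to match ωB97M-V in def2-TZVPD. A shift fitted to DFT on like steps lowered the energy of the saddle point by three tenths of a kcal/mol. Electronic energies hold no zero-point energy, and a hydrogen moves in this step.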